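`C/[N:5]=[C:8](\C)[CH-:7][N+:6]#[C:9]C(F)(F)F`

A: On N5 and on C8 sits one methyl group each, on C9 a trifluoromethyl group, and C7 carries one hydrogen; the step as drawn is `C/[N:5]=[C:8](\C)[CH-:7][N+:6]#[C:9]C(F)(F)F>>C[n:5]1[c:8](C)[cH:7][n:6][c:9]1C(F)(F)F`.

B: Take the reactant by itself, `C/N=C(\C)[CH-][N+]#CC(F)(F)F`. How are its atoms strung?

A: As an open chain that runs N5, C8, C7, N6, C9. N5 and C8 share a double bond, and N6 and C9 share a triple bond. C7 bears the formal negative charge and N6 the formal positive one.

B: So N5 and C9 are the two ends of the chain. What happens to them?

A: They join. C9-N5 forms, so the chain closes on itself. The product, `Cc1cnc(C(F)(F)F)n1C`, has a ring of five atoms, three carbons and two nitrogens.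

B: What else changes among the drawn bonds?

A: No bond breaks as drawn, and the hydrogen on C7 stays where it is. C7-C8 rises to a double bond. C8-N5 drops to a single bond, and C9-N6 drops to a double bond.

B: And the formal charges?

A: Both are gone, and the product is drawn neutral. N5 keeps its methyl group and is now a ring nitrogen. N6 is the ring nitrogen with no substituent. C9 stands between the two nitrogens and keeps its trifluoromethyl group.

B: Then every atom of the reactant is still there, and the product is an isomer of it. How high is the barrier to that ring closure?

A: Each number in a solvent rests on single points at the gas-phase geometries, in electronic energy at B3LYP-D3(BJ)/def2-SVP, and is set against the gas phase; the barrier is counted from the minimum at the reactant end of the path; up to 0.5 kcal/mol counts as about the same.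

A: The calculation finds for this step a barrier of 1.2 kcal/mol in the gas phase.

B: For acetonitrile, the conductor-like model raises the barrier by 0.6 kcal/mol; SMD raises it by 0.5 kcal/mol: the second counts as about the same as in the gas phase.

A: For toluene, the conductor-like model raises the barrier by 0.3 kcal/mol; SMD raises it by 0.2 kcal/mol: both count as about the same as in the gas phase.

B: In the conductor-like model the barrier comes out about the same in acetonitrile and in toluene: 0.3 kcal/mol apart.

A: By charge is meant the IAO charge.

B: The labelled atoms as drawn are N5 and C9 at the ends of the chain and C8, C7 and N6 between them; at them C9-N5 forms, C7-C8 rises to a double bond, C8-N5 drops to a single bond and C9-N6 drops to a double bond.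

A: Signs aside, the labelled atoms bear about as much charge at the transition state as at the reactant end of the path. In every 100 steps computed alike whose labelled atoms bear about as much charge, signs aside, at the transition state, acetonitrile in the conductor-like model lowers the barrier in 46, raises it in 18 and leaves it about the same in 36: this step belongs to the 18 with the higher barrier; in SMD acetonitrile leaves this step's barrier about the same.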